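On seeing `C[C:2](O)([CH3:6])[C:7](C)(C)[O:3]O>>C[C@@:2](O)([O:3]O)[C:7](C)(C)[CH3:6]`, the forecaster thought of a single motion that exchanges two groups across the central carbon-carbon bond. The drawn structures fix what has to happen. The methyl carbon C6 leaves C2 for C7, and O3, the oxygen of the hydroperoxy group bound to C7, leaves C7 for C2. Two bonds form, C7-C6 and C2-O3, and two break, C2-C6 and C7-O3. The hydroxyl group stays on C2, and the central carbon-carbon bond stays in place. At the transition state the reacting atoms form a ring of four atoms.

The forecaster pictured both migrating groups bridging the central bond in one transition state. It reasoned that a methyl group would make a poor bridge. The migrating carbon would carry two long bonds, each only partly made, and it would have no lone pair to offer. The oxygen bridge should be easier, with its lone pairs supporting the three-centre bond. The forecaster argued that the hydroxyl group on C2 would feed electron density into that carbon as the methyl group left. It assumed that the tertiary substitution at both ends would help as well. The forecaster inferred a barrier from these costs. The forecaster judged the two ends of the step to be nearly matched in energy, and it concluded that the transition state should sit midway between them. It expected the methyl group to bridge symmetrically, with C7-C6 and C2-C6 equal in length at the transition state.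

Now the calculation. What follows is electronic energy at ωB97M-V/def2-TZVP on geometries from B3LYP-D3(BJ)/def2-SVP in the gas phase wherever nothing else is named, with each barrier counted from the minimum at the reactant end of the path. The height of the saddle point comes first. With the saddle point and the minima on both sides kept as optimised at B3LYP-D3(BJ)/def2-SVP, the barrier in electronic energy above the minimum at the reactant end of the path in the gas phase comes to 89.8 kcal/mol at B3LYP-D3(BJ)/def2-SVP, 98.8 kcal/mol at M06-2X/def2-TZVP and 96.8 kcal/mol at ωB97M-V/def2-TZVP. The blind forecast of 55.0 kcal/mol for the barrier in electronic energy above the minimum at the reactant end of the path at ωB97M-V/def2-TZVP//B3LYP-D3(BJ)/def2-SVP in the gas phase was 41.8 kcal/mol too low. The step as a whole carries a reaction energy in electronic energy between the minima at the two ends of the path at ωB97M-V/def2-TZVP//B3LYP-D3(BJ)/def2-SVP in the gas phase that comes to -2.6 kcal/mol.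

The saddle point has a single imaginary frequency of 821i cm-1, and the path runs in one stage. Its geometry can now be taken one distance at a time, starting at the migrating methyl carbon. The calculation sets a C7-C6 distance of 1.54 Å at the product end of the path beside a C7-C6 distance of 2.19 Å at the transition state. The forecast of 2.05 Å for C7-C6 was 0.14 Å too short, which counts as a hit. The optimised structure places a C2-C6 distance of 1.53 Å at the reactant end of the path beside a C2-C6 distance of 2.19 Å at the transition state. The forecast of 2.05 Å for C2-C6 was 0.14 Å too short, which counts as a hit. Around the migrating oxygen, the same structure has a C7-O3 distance of 2.24 Å and a C2-O3 distance of 2.24 Å.

Distances alone leave open how much of each bond is present at the saddle point, and bond orders speak to that. Bond orders are Wiberg bond orders in the IAO basis and charges are IAO charges, at B3LYP-D3(BJ)/def2-SVP. The bond order of C2-O3 at the transition state, 0.14, is smaller than that of C7-C6, 0.32, and the bond order of C2-C6 at the transition state, 0.32, is larger than that of C7-O3, 0.19. How far has each bond come? Of the breaking pair, C2-C6 has covered 69% of the way to its product bond order at the transition state, and C7-O3 has covered 82% of the way to its product bond order. Of the forming pair, C7-C6 has covered 32% of the way to its product bond order, and C2-O3 has covered 12% of the way to its product bond order. Turning to the sequence, along the path C2-C6 changes before C2-O3, and along the path C2-O3 lags behind C7-O3. On average the four forming and breaking bonds stand at 49% of their change in bond order at the transition state, and the blind forecast that the transition state would be central holds: this is a central transition state.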